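`C[c:1]1[n:6][n:5](-c2cccc([N+](=O)[O-])c2)[c:7](=O)[o:3]1`

Start with the bonds, all of you, and keep the labels at hand. Two bonds have to break, C1-O3 and N5-C7, and the drawing shows no new bond between atoms that stood apart. Here is the reaction as drawn, with those labels on it: `C[c:1]1[n:6][n:5](-c2cccc([N+](=O)[O-])c2)[c:7](=O)[o:3]1>>C[C:1]#[N+:6][N-:5]c1cccc([N+](=O)[O-])c1.O=[C:7]=[O:3]`. As drawn, from left to right, this step is a loss of carbon dioxide from a 1,3,4-oxadiazol-2(3H)-one to a nitrile imine.

Now read the left side with me. You have a five-membered ring made of C1, N6, N5, C7 and O3. C1 carries the methyl group, N5 carries the benzene ring with its nitro group, and C7 carries the carbonyl oxygen. O3 bridges C1 and C7, and N5 and N6 sit side by side. Cut C1-O3 and N5-C7 and you have two fragments: C7 and O3 leave with the carbonyl oxygen, while C1, N6 and N5 stay in one chain, with the methyl group at one end and the aryl ring at the other. On the right, C7-O3 rises to a double bond, and you see C1-N6 drawn as a triple bond, with a positive charge on N6 and a negative charge on N5.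

Two conventions for what comes next. For the energies, note that energies are given in electronic energy at B3LYP-D3(BJ)/def2-SVP in the gas phase, unless something else is named, and a barrier is counted from the minimum at the reactant end of the path. For the bonds, note that bond orders are Wiberg bond orders in the IAO basis. Along the path the bonds change in one stage.

Now keep your eye on the two breaking bonds. Where do C1-O3 and N5-C7 stand once the climb is on? At 51% of the stretch of the path in which the bonds change the electronic energy at B3LYP-D3(BJ)/def2-SVP in the gas phase is 52.8 kcal/mol above the minimum at the reactant end of the path, with C1-O3 at 2.23 Å (bond order 0.19), N5-C7 at 1.74 Å (0.56). Where, for C1-O3 and N5-C7, does the transition state lie? The transition state comes at 54% of the stretch of the path in which the bonds change. What does it cost to bring C1-O3 and N5-C7 to that saddle point? The calculation gives a 53.0 kcal/mol barrier in electronic energy above the minimum at the reactant end of the path at B3LYP-D3(BJ)/def2-SVP in the gas phase. Beside it stands a 58.5 kcal/mol barrier in electronic energy above the minimum at the reactant end of the path at ωB97M-V/def2-TZVP//B3LYP-D3(BJ)/def2-SVP in the gas phase. And how far have C1-O3 and N5-C7 changed by then? The two breaking bonds have made 70% of their change in bond order at the transition state, on average: by that measure (under 40% early, over 60% late) it is late; where it lies on the way, in per cent of the stretch, is another measure.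

Walk on past the saddle point with me. What do C1-O3 and N5-C7 show further along? At 75% of the stretch of the path in which the bonds change the electronic energy at B3LYP-D3(BJ)/def2-SVP in the gas phase is 49.3 kcal/mol above the minimum at the reactant end of the path, with C1-O3 at 2.53 Å (bond order 0.04), N5-C7 at 2.00 Å (0.28). At 75% of that stretch the path is not yet at its end: the energy there lies 13.1 kcal/mol above the minimum at the product end of the path. The whole step carries a reaction energy of 36.2 kcal/mol in electronic energy between the minima at the two ends of the path at B3LYP-D3(BJ)/def2-SVP in the gas phase.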